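`C[C:1]1=[N+:9]([O-:8])CCC1.C[C:4](C(F)(F)F)=[CH2:6]`

Study notes, one nitrone step. C1 carries a methyl group and sits in a five-membered ring with N9, and N9 bears O8. On the other partner, C4 carries a methyl group and a trifluoromethyl group, while C6 is a bare methylene end. As drawn: `C[C:1]1=[N+:9]([O-:8])CCC1.C[C:4](C(F)(F)F)=[CH2:6]>>C[C@:1]12CCC[N:9]1[O:8][C@@:4](C)(C(F)(F)F)[CH2:6]2`.

As drawn, from left to right, this step is a 1,3-dipolar cycloaddition of a nitrone to an alkene.

C1-C6 forms and O8-C4 forms in the same step. C1-N9 drops to a single bond, and C6-C4 drops to a single bond. The product keeps the ring that holds C1 and N9, and a second ring closes through O8, C4 and C6. The transition state here is the exo one, and its reacting atoms form a ring of five. Endo and exo go by the alkene's methyl group here, and not by its trifluoromethyl group.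

What would one guess for the climb? The forecaster reasoned that the trifluoromethyl group would make the addition somewhat easier than with a plain dialkyl alkene. It expected a cost at the transition state from making C1 and C4 fully substituted in one step. That cost should push the barrier up a little.

And for the overall energy? The forecaster reasoned that trading two pi bonds for two sigma bonds would make the reaction energy strongly negative, and that relief of the dipole's charge separation would help. It expected the new fused rings and the two substituted centres to give some of that gain back.

Time for energies. The level is ωB97M-V/def2-TZVP//B3LYP-D3(BJ)/def2-SVP in the gas phase, the energies are given in electronic energy and a barrier is counted from the separated molecules, unless something else is named.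

The calculation gives a barrier of 11.7 kcal/mol in electronic energy above the separated molecules at ωB97M-V/def2-TZVP//B3LYP-D3(BJ)/def2-SVP in the gas phase. The blind forecast of 16.5 kcal/mol for the barrier in electronic energy above the separated molecules at ωB97M-V/def2-TZVP//B3LYP-D3(BJ)/def2-SVP in the gas phase came out 4.8 kcal/mol too high.

Start the count at the complex and the climb is a barrier of 18.2 kcal/mol in electronic energy above the complex of the two partners at ωB97M-V/def2-TZVP//B3LYP-D3(BJ)/def2-SVP in the gas phase. How far apart do the two zeros lie on the geometry's own level? Counted from the complex of the two partners the barrier in electronic energy at B3LYP-D3(BJ)/def2-SVP in the gas phase is 9.6 kcal/mol higher than counted from the separated molecules. One caution: in a basis of this size each partner borrows the other's basis functions once the two are close, which lowers the complex and the transition state by a few kcal/mol against the separated molecules (basis-set superposition).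

Now hold the structures fixed and change only the method. One set of structures, the saddle point and the minima on both sides as optimised at B3LYP-D3(BJ)/def2-SVP, gives a barrier in electronic energy above the separated molecules in the gas phase of 5.8 kcal/mol at B3LYP-D3(BJ)/def2-SVP, 13.3 kcal/mol at M06-2X/def2-TZVP, 4.8 kcal/mol at PBE0-D3(BJ)/def2-SVP, 12.0 kcal/mol at ωB97X-D/6-311+G(d,p) and 11.7 kcal/mol at ωB97M-V/def2-TZVP.

Each shift deserves its own line in these notes. From B3LYP-D3(BJ)/def2-SVP to M06-2X/def2-TZVP//B3LYP-D3(BJ)/def2-SVP the barrier, counted from the separated molecules, rises by 7.5 kcal/mol; both barriers are in electronic energy in the gas phase. Next, from B3LYP-D3(BJ)/def2-SVP to ωB97X-D/6-311+G(d,p)//B3LYP-D3(BJ)/def2-SVP the barrier, counted from the separated molecules, rises by 6.2 kcal/mol; both barriers are in electronic energy in the gas phase. The remaining comparison: from B3LYP-D3(BJ)/def2-SVP to PBE0-D3(BJ)/def2-SVP//B3LYP-D3(BJ)/def2-SVP the barrier, counted from the separated molecules, moves by 1.0 kcal/mol: the two values count as about the same; both barriers are in electronic energy in the gas phase.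

The barrier, counted from the separated molecules, rises by 1.8 kcal/mol on the way from the gas phase into a conductor-like polarizable continuum model of toluene, at B3LYP-D3(BJ)/def2-SVP, in electronic energy. Then, the barrier, counted from the separated molecules, rises by 2.2 kcal/mol on the way from the gas phase into the SMD (solvation model based on density) continuum model of toluene, at B3LYP-D3(BJ)/def2-SVP, in electronic energy. Moving on, the barrier, counted from the separated molecules, rises by 3.4 kcal/mol on the way from the gas phase into a conductor-like polarizable continuum model of acetonitrile, at B3LYP-D3(BJ)/def2-SVP, in electronic energy. And finally, the barrier, counted from the separated molecules, rises by 2.7 kcal/mol on the way from the gas phase into the SMD (solvation model based on density) continuum model of acetonitrile, at B3LYP-D3(BJ)/def2-SVP, in electronic energy.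

Where does the step lead?

The path ends with a -16.9 kcal/mol reaction energy in electronic energy between the minima at the two ends of the path at B3LYP-D3(BJ)/def2-SVP in the gas phase.

The single-point energies give a -24.3 kcal/mol reaction energy in electronic energy between the minima at the two ends of the path at ωB97M-V/def2-TZVP//B3LYP-D3(BJ)/def2-SVP in the gas phase.

The relaxed molecules show a -32.4 kcal/mol reaction energy in electronic energy between the separate, relaxed molecules of the two sides at ωB97M-V/def2-TZVP//B3LYP-D3(BJ)/def2-SVP in the gas phase.

The blind forecast of -30.0 kcal/mol for the reaction energy in electronic energy between the separate, relaxed molecules of the two sides at ωB97M-V/def2-TZVP//B3LYP-D3(BJ)/def2-SVP in the gas phase came out 2.4 kcal/mol too high.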